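I start with the drawing: `CC(=O)[N-:8][N+:7](C)=[CH2:1].Clc1cccc([C:3]#[CH:5])c1>>CC(=O)[N:8]1[N:7](C)[CH2:1][CH:5]=[C:3]1c1cccc(Cl)c1`. C1 is a methylene end, doubly bonded to N7, and N7 carries a methyl group and the formal positive charge. N8 is bonded to N7, carries the acetyl group and has the formal negative charge. In the other molecule, C5 is the alkyne carbon that bears hydrogen, and C3 carries the aryl ring, with chlorine meta to the alkyne. Two bonds form: C1-C5 and N8-C3. C1-N7 drops to a single bond. C5-C3 is triple on the left side and double on the right. The product has a five-membered ring. As drawn, from left to right, this step is a 1,3-dipolar cycloaddition of an azomethine imine to an alkyne.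

Now the geometry. The saddle point and the minima on both sides were optimised at B3LYP-D3(BJ)/def2-SVP. Every other level is a single point on those geometries. How high is the barrier at the geometry's own level? What is the energy of the whole step? How far do both numbers differ when I change the basis set, and when I change the functional?

I settle the count: unless something else is named, barriers are counted from the separated molecules and given in electronic energy, in the gas phase, at B3LYP-D3(BJ)/def2-SVP. The calculation finds a barrier of 5.4 kcal/mol above the separated molecules, in electronic energy at B3LYP-D3(BJ)/def2-SVP in the gas phase. For the whole step I get a reaction energy of -62.9 kcal/mol between the separate, relaxed molecules of the two sides, in electronic energy at B3LYP-D3(BJ)/def2-SVP in the gas phase.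

Next I change the basis set alone. On those geometries I now have a barrier of 8.8 kcal/mol above the separated molecules, in electronic energy at B3LYP-D3(BJ)/def2-TZVP//B3LYP-D3(BJ)/def2-SVP in the gas phase. The whole step now comes to a reaction energy of -54.3 kcal/mol between the separate, relaxed molecules of the two sides, in electronic energy at B3LYP-D3(BJ)/def2-TZVP//B3LYP-D3(BJ)/def2-SVP in the gas phase. Then the shift: from B3LYP-D3(BJ)/def2-SVP to B3LYP-D3(BJ)/def2-TZVP//B3LYP-D3(BJ)/def2-SVP the barrier, counted from the separated molecules, rises by 3.4 kcal/mol; both barriers are in electronic energy in the gas phase.

I change the functional and go back to the starting basis set. Here I find a barrier of 4.7 kcal/mol above the separated molecules, in electronic energy at PBE0-D3(BJ)/def2-SVP//B3LYP-D3(BJ)/def2-SVP in the gas phase. The whole step stands at a reaction energy of -72.0 kcal/mol between the separate, relaxed molecules of the two sides, in electronic energy at PBE0-D3(BJ)/def2-SVP//B3LYP-D3(BJ)/def2-SVP in the gas phase. I set the barrier beside the starting one: from B3LYP-D3(BJ)/def2-SVP to PBE0-D3(BJ)/def2-SVP//B3LYP-D3(BJ)/def2-SVP the barrier, counted from the separated molecules, moves by 0.7 kcal/mol: the two values count as about the same; both barriers are in electronic energy in the gas phase.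

I keep this second functional and change its basis set. On the same geometries I now have a barrier of 7.6 kcal/mol above the separated molecules, in electronic energy at PBE0-D3(BJ)/def2-TZVP//B3LYP-D3(BJ)/def2-SVP in the gas phase. For the whole step I note a reaction energy of -64.8 kcal/mol between the separate, relaxed molecules of the two sides, in electronic energy at PBE0-D3(BJ)/def2-TZVP//B3LYP-D3(BJ)/def2-SVP in the gas phase. Again the shift: from B3LYP-D3(BJ)/def2-SVP to PBE0-D3(BJ)/def2-TZVP//B3LYP-D3(BJ)/def2-SVP the barrier, counted from the separated molecules, rises by 2.2 kcal/mol; both barriers are in electronic energy in the gas phase.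

One level remains, with a functional and a basis set of its own. On those same geometries it carries a barrier of 10.6 kcal/mol above the separated molecules, in electronic energy at M06-2X/6-311+G(d,p)//B3LYP-D3(BJ)/def2-SVP in the gas phase. The whole step comes out as a reaction energy of -60.5 kcal/mol between the separate, relaxed molecules of the two sides, in electronic energy at M06-2X/6-311+G(d,p)//B3LYP-D3(BJ)/def2-SVP in the gas phase. I close with its shift: from B3LYP-D3(BJ)/def2-SVP to M06-2X/6-311+G(d,p)//B3LYP-D3(BJ)/def2-SVP the barrier, counted from the separated molecules, rises by 5.2 kcal/mol; both barriers are in electronic energy in the gas phase.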